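`C[c:9]1[n:2][n:8][n:3](-c2ccncc2)[n:7]1`

Two ring bonds have to break, C9-N2 and N3-N8, and two others, C9-N7 and N8-N2, are drawn as triple bonds on the product side of `C[c:9]1[n:2][n:8][n:3](-c2ccncc2)[n:7]1>>C[C:9]#[N+:7][N-:3]c1ccncc1.[N:2]#[N:8]`. As drawn, from left to right, this step is a loss of dinitrogen from a 2,5-disubstituted tetrazole to a nitrile imine.

The reactant is a single five-membered ring of four nitrogen atoms and one carbon. Going round it from the carbon, the sequence runs C9, N2, N8, N3, N7 and back to C9. C9 is the one ring carbon, and it carries a methyl group. N3 is the ring nitrogen that bears the substituent, a pyridine ring attached through the carbon opposite the pyridine nitrogen. N2, N8 and N7 carry neither a substituent nor a hydrogen. The two bonds that break, C9-N2 and N3-N8, are the ring bonds that hold N2 and N8 to the rest of the ring. Cutting both releases N2 and N8 as a separate molecule, dinitrogen, with a triple bond between them. The five-membered ring is gone, and what stays behind is an open chain of C9, N7 and N3. The methyl group remains on C9 and the pyridine ring remains on N3, and neither group takes part in the bond changes of this step. In that chain C9 and N7 share a triple bond, N7 bears a positive formal charge and N3 a negative one, and the two charges cancel.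

The geometries come from B3LYP-D3(BJ)/def2-SVP; the barriers, electronic energies in the gas phase, count from the minimum at the reactant end of the path. This step's barrier is 37.4 kcal/mol at B3LYP-D3(BJ)/def2-SVP and 34.2 kcal/mol at B3LYP-D3(BJ)/def2-TZVP: it moves by -3.2 kcal/mol. Its class, 55 steps computed alike, has a median of -3.4 kcal/mol for that change, with eight of ten from -3.7 kcal/mol to -3.3 kcal/mol: this step lies over the upper end of that span. In eight of ten or more of these steps the class's median, added to the barrier at B3LYP-D3(BJ)/def2-SVP, gave the barrier at B3LYP-D3(BJ)/def2-TZVP to within 0.3 kcal/mol: on a next step of the class computed alike allow for that much. For this step too the sum came within the allowance: 34.0 kcal/mol, 0.2 kcal/mol from its barrier at B3LYP-D3(BJ)/def2-TZVP; that allowance is the span's longer side: a step can lie beyond the nearer end of the span and within the allowance; without the median added the miss is 3.2 kcal/mol; this step is itself among the 55 steps counted.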